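A: Look at what sits on the reacting atoms in `C[C:1]1=[C:5](c2ncco2)[C@@H:9]2CC[C@H:6]1[C:7]2=[O:8]>>C[C:1]1=[CH:6]CC[CH:9]=[C:5]1c1ncco1.[C-:7]#[O+:8]`. C1 carries a methyl group and C5 carries the oxazolyl ring, and a double bond joins these two carbons.

B: And the carbonyl group?

A: C7 bears O8 and bridges C6 and C9. C6 is bonded to C1, and C9 is bonded to C5. Each of these two bridgehead carbons carries one hydrogen, and a saturated two-carbon link joins them on the far side of the cage.

B: And the product side?

A: It shows a six-membered ring with two adjacent double bonds, next to free carbon monoxide. The methyl group stays on C1, and the oxazolyl ring stays on C5.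

B: Then which bonds must change?

A: C6-C7 and C9-C7 break. C9-C5 and C1-C6 rise to double bonds, and C5-C1 drops to a single bond. As drawn, from left to right, this step is a cheletropic loss of carbon monoxide from a cyclic ketone to a diene.

B: What would one expect from the structures alone?

A: The forecaster reasoned that the cage would relax entirely in the product. It pictured both bonds to C7 breaking in a single motion, with the transition state reached early. The forecaster expected the developing diene conjugation to lower that transition state. It expected the oxazolyl ring to lower it further by extending the pi system. For the balance, the forecaster judged that the two lost sigma bonds would be outweighed by the triple bond of carbon monoxide, two conjugated pi bonds and the vanished cage. A clearly downhill reaction was therefore expected.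

B: Then let us count. On what terms?

A: What follows is electronic energy at ωB97M-V/def2-TZVP on geometries from B3LYP-D3(BJ)/def2-SVP in the gas phase wherever nothing else is named, with each barrier counted from the reactant at its lowest located minimum.

B: How high is the saddle point?

A: The calculation gives a 39.6 kcal/mol barrier in electronic energy above the reactant at its lowest located minimum at ωB97M-V/def2-TZVP//B3LYP-D3(BJ)/def2-SVP in the gas phase. The blind forecast of 21.0 kcal/mol for the barrier in electronic energy above the reactant at its lowest located minimum at ωB97M-V/def2-TZVP//B3LYP-D3(BJ)/def2-SVP in the gas phase was 18.6 kcal/mol too low.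

B: And from the minimum at the reactant end of the path?

A: That start yields a 39.6 kcal/mol barrier in electronic energy above the minimum at the reactant end of the path at ωB97M-V/def2-TZVP//B3LYP-D3(BJ)/def2-SVP in the gas phase.

B: What do the other levels say on the same geometries?

A: With the saddle point and the minima on both sides kept as optimised at B3LYP-D3(BJ)/def2-SVP, the barrier in electronic energy above the reactant at its lowest located minimum in the gas phase comes to 36.4 kcal/mol at B3LYP-D3(BJ)/def2-SVP, 33.5 kcal/mol at B3LYP-D3(BJ)/def2-TZVP, 37.6 kcal/mol at M06-2X/6-31G(d), 44.5 kcal/mol at ωB97X-D/def2-SVP and 39.6 kcal/mol at ωB97M-V/def2-TZVP.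

B: Take them one at a time against the geometry's own level.

A: First, set against B3LYP-D3(BJ)/def2-SVP, B3LYP-D3(BJ)/def2-TZVP//B3LYP-D3(BJ)/def2-SVP lowers the barrier, counted from the reactant at its lowest located minimum, by 2.9 kcal/mol, both in electronic energy in the gas phase. Next, set against B3LYP-D3(BJ)/def2-SVP, M06-2X/6-31G(d)//B3LYP-D3(BJ)/def2-SVP raises the barrier, counted from the reactant at its lowest located minimum, by 1.2 kcal/mol, both in electronic energy in the gas phase. Finally, set against B3LYP-D3(BJ)/def2-SVP, ωB97X-D/def2-SVP//B3LYP-D3(BJ)/def2-SVP raises the barrier, counted from the reactant at its lowest located minimum, by 8.1 kcal/mol, both in electronic energy in the gas phase.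

B: Where does the step lead?

A: The path has a reaction energy in electronic energy between the minima at the two ends of the path at ωB97M-V/def2-TZVP//B3LYP-D3(BJ)/def2-SVP in the gas phase that comes to 8.4 kcal/mol. It also has a reaction energy in electronic energy between the minima at the two ends of the path at B3LYP-D3(BJ)/def2-SVP in the gas phase that comes to 11.0 kcal/mol. The step has a reaction energy in electronic energy between the separate, relaxed molecules of the two sides at ωB97M-V/def2-TZVP//B3LYP-D3(BJ)/def2-SVP in the gas phase that comes to 10.8 kcal/mol. On the balance of the step, the blind forecast of -17.0 kcal/mol for the reaction energy in electronic energy between the separate, relaxed molecules of the two sides at ωB97M-V/def2-TZVP//B3LYP-D3(BJ)/def2-SVP in the gas phase was 27.8 kcal/mol too low.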